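Two bonds have to be made in `Br[C:8]#[N+:2][O-:3].c1ccc(/[CH:9]=[N:5]/C2CC2)cc1>>Br[C:8]1=[N:2][O:3][C@H:9](c2ccccc2)[N:5]1C1CC1`: C8-N5 and O3-C9. No drawn bond breaks outright; C8-N2 goes from a triple to a double bond, and N5-C9 drops to a single bond. As drawn, from left to right, this step is a 1,3-dipolar cycloaddition of a nitrile oxide to an imine.

In the nitrile oxide `[O-:3][N+:2]#[C:8]Br`, C8 carries the bromine atom and N2 links it to O3; N2 bears the positive formal charge and O3 the negative one. In the imine `[CH:9](=[N:5]\C1CC1)/c1ccccc1`, C9 carries the phenyl group and one hydrogen, and N5 carries the cyclopropyl group. The chain of C8, N2 and O3 closes onto the pair N5 and C9, so the product `Br[C:8]1=[N:2][O:3][C@H:9](c2ccccc2)[N:5]1C1CC1` holds a five-membered ring of C8, N2, O3, C9 and N5, and both formal charges are gone.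

What number belongs to the climb from these two molecules to the saddle point between them? From which point is that climb counted? And how far does the number move when the method or the medium changes?

Unless the sentence names something else, read every energy as electronic energy at ωB97M-V/def2-TZVP on geometries from B3LYP-D3(BJ)/def2-SVP in the gas phase and every barrier as measured from the separated molecules. For this saddle point the calculation gives a 10.2 kcal/mol barrier in electronic energy above the separated molecules at ωB97M-V/def2-TZVP//B3LYP-D3(BJ)/def2-SVP in the gas phase.

The separated molecules are one zero. The two partners also form a complex, the minimum at the reactant end of the path, and that minimum offers a second one. From that complex, the climb comes out as a 13.6 kcal/mol barrier in electronic energy above the complex of the two partners at ωB97M-V/def2-TZVP//B3LYP-D3(BJ)/def2-SVP in the gas phase. The same two zeros can be compared at the level of the geometries as well. Counted from the complex of the two partners the barrier in electronic energy at B3LYP-D3(BJ)/def2-SVP in the gas phase is 5.1 kcal/mol higher than counted from the separated molecules. Keep basis-set superposition in mind: with a double-zeta basis, partners that sit close use each other's basis functions, so the complex and the saddle point both come out a few kcal/mol too low relative to the separated molecules.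

Do other methods on the same structures return the same number? Level after level on the same structures (the saddle point and the minima on both sides, from B3LYP-D3(BJ)/def2-SVP), the barrier in electronic energy above the separated molecules in the gas phase reads 5.5 kcal/mol at B3LYP-D3(BJ)/def2-SVP, 13.0 kcal/mol at M06-2X/def2-TZVP, 6.7 kcal/mol at PBE0-D3(BJ)/def2-SVP, 9.8 kcal/mol at ωB97X-D/def2-SVP and 10.2 kcal/mol at ωB97M-V/def2-TZVP. The reference for a shift is the level of the geometries themselves. Set against B3LYP-D3(BJ)/def2-SVP, M06-2X/def2-TZVP//B3LYP-D3(BJ)/def2-SVP raises the barrier, counted from the separated molecules, by 7.5 kcal/mol; both barriers are in electronic energy in the gas phase. In the same comparison, set against B3LYP-D3(BJ)/def2-SVP, PBE0-D3(BJ)/def2-SVP//B3LYP-D3(BJ)/def2-SVP raises the barrier, counted from the separated molecules, by 1.2 kcal/mol; both barriers are in electronic energy in the gas phase. Likewise, set against B3LYP-D3(BJ)/def2-SVP, ωB97X-D/def2-SVP//B3LYP-D3(BJ)/def2-SVP raises the barrier, counted from the separated molecules, by 4.3 kcal/mol; both barriers are in electronic energy in the gas phase.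

Does a surrounding medium move the saddle point relative to the separated molecules? The calculation answers with four continuum settings, two for each of two solvents. The barrier, counted from the separated molecules, rises by 1.1 kcal/mol on the way from the gas phase into a conductor-like polarizable continuum model of acetonitrile, at B3LYP-D3(BJ)/def2-SVP, in electronic energy. With the second model of that solvent, the barrier, counted from the separated molecules, moves by 0.3 kcal/mol on the way from the gas phase into the SMD (solvation model based on density) continuum model of acetonitrile, at B3LYP-D3(BJ)/def2-SVP, in electronic energy: the two values count as about the same. Turning to the other solvent, the barrier, counted from the separated molecules, moves by 0.6 kcal/mol on the way from the gas phase into a conductor-like polarizable continuum model of toluene, at B3LYP-D3(BJ)/def2-SVP, in electronic energy: the two values count as about the same. In the remaining model, the barrier, counted from the separated molecules, moves by 0.8 kcal/mol on the way from the gas phase into the SMD (solvation model based on density) continuum model of toluene, at B3LYP-D3(BJ)/def2-SVP, in electronic energy: the two values count as about the same.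

Where does the step lead once the ring has closed? The path has a -35.8 kcal/mol reaction energy in electronic energy between the minima at the two ends of the path at B3LYP-D3(BJ)/def2-SVP in the gas phase. The step has a -45.6 kcal/mol reaction energy in electronic energy between the minima at the two ends of the path at ωB97M-V/def2-TZVP//B3LYP-D3(BJ)/def2-SVP in the gas phase.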